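Question: how does `C=[C:7]([NH:1][CH:6]=[O:2])[O:4]C` fall apart into `[C-]#[O+]`, `CO` and `C=C=N` in one step, how high is the barrier, and what does the transition state look like?

On seeing the structures, the forecaster pictured one molecule coming apart into three closed-shell fragments by way of a hydrogen shift inside a tight ring. The forecaster reasoned that such a tight arrangement would be costly for a hydrogen transfer. It reasoned that three strong bonds would have to be weakened while only a single bond to hydrogen is won in return. The formyl hydrogen was thought to be held firmly and to be reluctant to leave as a proton. The forecaster assumed that the stabilisation of the amide link would be given up on the way, and that the methoxy group would be a poor leaving group from a neutral molecule. The forecaster judged that the barrier should therefore lie above those of ordinary retro-ene steps with a wider ring. The forecaster argued that three fragments from one molecule would cost energy overall, and that the transition state should for this reason sit late. The forecaster concluded that the migrating hydrogen should already stand closer to the oxygen than to the carbon it leaves.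

Now the answer from the structures onward. In the reactant the nitrogen N1 carries the formyl group, whose carbon C6 bears H6 and O2. N1 is also bonded to C7, the vinyl carbon that holds the methoxy oxygen O4. The products require that O4-H6 forms, while C6-H6 breaks, C7-O4 breaks and N1-C6 breaks. The reacting atoms C6, H6, O4, C7 and N1 close a ring of five atoms at the transition state.

The hydrogen comes up for inspection at once. On the oxygen side the optimised saddle point has O4-H6 at 1.08 Å at the transition state, to be set beside O4-H6 at 0.97 Å at the product end of the path. The blind forecast of 1.18 Å for O4-H6 at the transition state is 0.10 Å longer than the calculated value and counts as a hit. On the carbon side, the starting structure has C6-H6 at 1.11 Å at the reactant end of the path, and the saddle point has C6-H6 at 1.55 Å at the transition state. As to this distance, the forecast of 1.42 Å for C6-H6 is 0.13 Å shorter than the calculated value and counts as a hit.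

The two bonds between heavy atoms are next. The amide link goes from N1-C6 at 1.38 Å at the reactant end of the path to N1-C6 at 2.11 Å at the transition state. The enol ether link goes from C7-O4 at 1.36 Å at the reactant end of the path to C7-O4 at 1.52 Å at the transition state.

Lengths alone leave open how much bonding remains, and for this a convention is needed: by bond order is meant the Wiberg bond order in the IAO basis, by charge the IAO charge, at B3LYP-D3(BJ)/def2-SVP. In these terms O4-H6 stands at 66% of its change in bond order at the transition state, and C6-H6 stands at 66% of its change in bond order. For the amide link, N1-C6 stands at 68% of its change in bond order. For the enol ether link, C7-O4 stands at 26% of its change in bond order. The calculation adds that O4-H6, C6-H6 and N1-C6 are about equally far along at the transition state, and that along the path C7-O4 lags behind C6-H6. The overall course can then be named: the path runs in two stages through a single transition state, with no minimum between them. The motion across the saddle point belongs to a single imaginary frequency of 294i cm-1; of the stretching of the four forming and breaking bonds in the imaginary mode, C6-H6 makes up 45%, and of the stretching of the four forming and breaking bonds in the imaginary mode, N1-C6 makes up 36%.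

The charges tell where the electrons go as the hydrogen moves. The hydrogen passes from H6 with a charge of 0.11 e at the reactant end of the path to H6 with a charge of 0.32 e at the transition state. The nitrogen passes from N1 with a charge of -0.32 e at the reactant end of the path to N1 with a charge of -0.56 e at the transition state.

What remains is the position of the saddle point on the path and its height. Averaged over the bonds, the four forming and breaking bonds have made 57% of their change in bond order on average. On the question of position, the blind forecast that the transition state would be late does not hold: this is a central transition state.

For the energies a convention comes in as well: what follows is electronic energy at M06-2X/def2-TZVP on geometries from B3LYP-D3(BJ)/def2-SVP in the gas phase wherever nothing else is named, with each barrier counted from the minimum at the reactant end of the path. The fragmentation has a reaction energy in electronic energy between the minima at the two ends of the path at M06-2X/def2-TZVP//B3LYP-D3(BJ)/def2-SVP in the gas phase that comes to 31.6 kcal/mol. A check with another functional yields a barrier of 67.3 kcal/mol in electronic energy above the minimum at the reactant end of the path at ωB97M-V/def2-TZVP//B3LYP-D3(BJ)/def2-SVP in the gas phase. The reference treatment yields a barrier of 68.5 kcal/mol in electronic energy above the minimum at the reactant end of the path at M06-2X/def2-TZVP//B3LYP-D3(BJ)/def2-SVP in the gas phase. With regard to the height, the blind forecast of 57.0 kcal/mol for the barrier in electronic energy above the minimum at the reactant end of the path at M06-2X/def2-TZVP//B3LYP-D3(BJ)/def2-SVP in the gas phase lies 11.5 kcal/mol under the calculated value.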